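Which bonds have to be made and broken in `O=[C:3]1[O:6][CH2:9][CH:7]=[CH:8][C@H:4]1C(F)(F)F>>O=[C:3]=[O:6].FC(F)(F)/[CH:4]=[CH:8]\[CH:7]=[CH2:9]`? C4-C3 breaks and C9-O6 breaks, and no two atoms that stand apart in the reactant become joined. Every other change is a change of bond order. C4-C8 rises to a double bond, C7-C9 rises to a double bond, O6-C3 rises to a double bond, and C8-C7 drops to a single bond.

What does the reactant look like as drawn? `O=[C:3]1[O:6][CH2:9][CH:7]=[CH:8][C@H:4]1C(F)(F)F` is a six-membered ring of C3, O6, C9, C7, C8 and C4. C3 is a carbonyl carbon, bonded to its exocyclic oxygen and to the ring oxygen O6. O6 is bonded to the methylene carbon C9, and C9 is bonded to C7. C7 and C8 share the one carbon-carbon double bond of the ring. C8 is bonded to C4, the stereocentre, which bears one hydrogen and the trifluoromethyl group and closes the ring through its bond to C3.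

Which fragment leaves the ring? The two bonds that break lie on either side of the unit made of C3, its exocyclic oxygen and O6, so that unit departs as `O=C=O`, carbon dioxide.

What is left behind? The four carbons C4, C8, C7 and C9 remain as an open chain, the diene `[CH2:9]=[CH:7]/[CH:8]=[CH:4]\C(F)(F)F`. C4 keeps the trifluoromethyl group, and C9 is now a methylene end. The double bonds of the chain stand between C4 and C8 and between C7 and C9, with a single bond between C8 and C7. The double bond at C4 is drawn cis, with the trifluoromethyl group and C7 on the same side. All of this happens in the one step drawn.

How high is the barrier to this step?

Each number in a solvent rests on single points at the gas-phase geometries, in electronic energy at B3LYP-D3(BJ)/def2-SVP, and is set against the gas phase; the barrier is counted from the minimum at the reactant end of the path; up to 0.5 kcal/mol counts as about the same. For this step the calculation finds a barrier of 46.2 kcal/mol in the gas phase.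

The conductor-like model lowers the barrier by 1.2 kcal/mol in acetonitrile and lowers it by 0.6 kcal/mol in toluene. SMD lowers the barrier by 0.8 kcal/mol in acetonitrile and lowers it by 0.3 kcal/mol in toluene: the second counts as about the same as in the gas phase. For each solvent the two continuum models, the conductor-like one and SMD, give barriers within 0.5 kcal/mol of each other.

Charges are IAO charges. The labelled atoms as drawn are the ring atoms C3, O6, C9, C7, C8 and C4, and the bonds that change at them are C4-C3 and C9-O6, which break, C4-C8, C7-C9 and O6-C3, which rise to double bonds, and C8-C7, which drops to a single bond. The labelled atoms bear about as much charge, whatever its sign, at the transition state as at the reactant end of the path. Take 100 steps computed alike whose labelled atoms bear about as much charge, signs aside, at the transition state: acetonitrile in the conductor-like model lowers the barrier in 54 of them, leaves it about the same in 33 and raises it in 13; this step is among the 54 with the lower barrier; in SMD acetonitrile lowers this step's barrier.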